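`CO[c:5]1[cH:1][cH:4]oc(=O)[cH:9]1.C[C:7]#[C:6]Br`

The ring partner in both members is `CO[c:5]1[cH:1][cH:4]oc(=O)[cH:9]1`. Its C5 bears the methoxy group and is bonded to C9, while C4 is bonded to the ring oxygen. The alkyne carries a methyl group on C7, and on C6 stands the group that varies: bromine in `CC#CBr` and trifluoromethyl in `CC#CC(F)(F)F`. For the bromo member the reaction is drawn as `CO[c:5]1[cH:1][cH:4]oc(=O)[cH:9]1.C[C:7]#[C:6]Br>>CO[C:5]1=[CH:1][C@@H:4]2OC(=O)[C@H:9]1[C:6](Br)=[C:7]2C`. C9-C6 and C4-C7 are the two bonds that form, and the group that varies sits directly on an atom that gains a bond.

The forecaster reasoned that the methoxy group would leave the ring rich in electrons. It argued that a poorer alkyne would then come to a lower barrier. It thought the trifluoromethyl group would withdraw purely inductively and would markedly lower the accepting orbital of the alkyne. Bromine was thought to withdraw as well, but its lone pairs should donate back into the triple bond and partly offset that effect. The forecaster judged that the size of the trifluoromethyl group on C6 would cost something, and that the electronic activation should outweigh that cost. From this the forecaster expected the trifluoromethyl member to have the lower barrier, and it guessed a size for the gap.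

What follows is electronic energy at ωB97M-V/def2-TZVP on geometries from B3LYP-D3(BJ)/def2-SVP in the gas phase wherever nothing else is named, with each barrier counted from the separated molecules. As to the order of the pair, the blind forecast that the trifluoromethyl member would have the lower barrier holds: the barrier in electronic energy above the separated molecules at ωB97M-V/def2-TZVP//B3LYP-D3(BJ)/def2-SVP in the gas phase for the bromo member, 28.7 kcal/mol, is higher than that for the trifluoromethyl member, 25.5 kcal/mol. The blind forecast of 3.0 kcal/mol for the gap by which the trifluoromethyl member would lie below the other, both barriers taken in electronic energy above the separated molecules at ωB97M-V/def2-TZVP//B3LYP-D3(BJ)/def2-SVP in the gas phase, came out 0.2 kcal/mol too small, which counts as a hit. In the calculation, taken from one member to the other, the barrier in electronic energy above the separated molecules at ωB97M-V/def2-TZVP//B3LYP-D3(BJ)/def2-SVP in the gas phase of the bromo member lies 3.2 kcal/mol above that of the trifluoromethyl member. Beside this stands a second comparison: the barrier in electronic energy above the separated molecules at B3LYP-D3(BJ)/def2-SVP in the gas phase for the trifluoromethyl member, 19.7 kcal/mol, is lower than that for the bromo member, 23.2 kcal/mol.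

The bond orders are of Wiberg's kind, in the IAO basis and the charges are IAO charges, at B3LYP-D3(BJ)/def2-SVP. The bond to ask about is C9-C6, at the carbon that bears the varied group, and then C4-C7. C9-C6 and C4-C7 are about equally far along at the transition state of the trifluoromethyl member, and C9-C6 and C4-C7 are about equally far along at the transition state of the bromo member. The two members are about the same in the share of its change in bond order that C9-C6 has made, the share of its change in bond order that C4-C7 has made, the charge on C9 and the charge on C4, all at the transition state. The transition state is early in both members. At the product end of the step, the reaction energy in electronic energy between the separate, relaxed molecules of the two sides at ωB97M-V/def2-TZVP//B3LYP-D3(BJ)/def2-SVP in the gas phase for the bromo member, -41.2 kcal/mol, is lower than that for the trifluoromethyl member, -39.1 kcal/mol.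

The two alkyne carbons remain to be looked at. On the carbon that bears the varied group, the charge on C6 at the transition state of the bromo member, -0.18 e, is more negative than that at the transition state of the trifluoromethyl member, -0.13 e. On its neighbour with the methyl group, the charge on C7 at the transition state of the trifluoromethyl member, -0.01 e, is more positive than that at the transition state of the bromo member, -0.06 e. Does the charge on C7 go along with the barrier here?

In this pair the lower barrier in electronic energy above the separated molecules at ωB97M-V/def2-TZVP//B3LYP-D3(BJ)/def2-SVP in the gas phase goes with the less negative charge on C7 at the transition state.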